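I look at the drawing. The first reaction is `C1C[C:4](=[CH2:2])[C:8]1=[CH2:3].C/[N:9]=[CH:6]/c1ccoc1>>C[N:9]1[CH2:2][C:4]2=[C:8](CC2)[CH2:3][C@H:6]1c1ccoc1`. The diene `C1C[C:4](=[CH2:2])[C:8]1=[CH2:3]` is a ring of four carbons with a methylene end on each of two neighbouring ring atoms: C2 on C4, C3 on C8. The partner `C/[N:9]=[CH:6]/c1ccoc1` has a methyl group on N9 and a 3-furyl group on C6. The second reaction uses the identical diene. Its partner is `CC/[CH:6]=[N:9]/C`, with an ethyl group on C6 and the methyl group still on N9. That is the one change.

Now the bonds. C3-C6 forms. C2-N9 forms. So a new ring of six atoms closes: N9, C2, C4, C8, C3, C6. C6-N9 drops to a single bond. C3-C8 drops to a single bond. C4-C2 drops to a single bond. C8-C4 rises to a double bond. The varied group sits directly on C6, an atom that gains a bond.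

Three things are open. What does the swap do to the barrier? How far has each new bond come at the transition state? Where does each reaction end?

I start with the barrier, and I fix my terms here: the level is ωB97M-V/def2-TZVP//B3LYP-D3(BJ)/def2-SVP in the gas phase, the energies are given in electronic energy and a barrier is counted from the separated molecules, unless something else is named. In the calculation, for this swap on C6, from the ethyl member to the 3-furyl member the barrier in electronic energy above the separated molecules at ωB97M-V/def2-TZVP//B3LYP-D3(BJ)/def2-SVP in the gas phase goes down by 1.5 kcal/mol, from 28.1 kcal/mol to 26.6 kcal/mol.

Now the two transition states. Each is endo, and in each the reacting atoms form a ring of six atoms. For the bonds I use one measure: the bond orders are of Wiberg's kind, in the IAO basis, at B3LYP-D3(BJ)/def2-SVP.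

The group stands on C6. The bond to ask about now is C3-C6. How far has it come in each member? The share of its change in bond order that C3-C6 has made at the transition state of the ethyl member, 41%, is larger than that at the transition state of the 3-furyl member, 26%. Then the bond at the other end of the partner, C2-N9. What share has it made? The share of its change in bond order that C2-N9 has made at the transition state of the ethyl member, 44%, is smaller than that at the transition state of the 3-furyl member, 58%.

I set the two bonds side by side within each member, the ethyl member now. At the transition state of the ethyl member, C2-N9 and C3-C6 are about equally far along. Then the 3-furyl member. At the transition state of the 3-furyl member, C2-N9 is further along than C3-C6.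

What about the average over both bonds? The mean share of their change in bond order that the two forming bonds have made at the transition state of the ethyl member, 43%, and that at the transition state of the 3-furyl member, 42%, are about the same. How evenly do the two bonds change? The synchronicity at the transition state of the ethyl member, 0.97, is larger than that at the transition state of the 3-furyl member, 0.62. And where on the path do the saddle points stand? The transition state is central in both members.

Where does each reaction end? The reaction energy in electronic energy between the separate, relaxed molecules of the two sides at ωB97M-V/def2-TZVP//B3LYP-D3(BJ)/def2-SVP in the gas phase for the ethyl member, -29.0 kcal/mol, and that for the 3-furyl member, -28.1 kcal/mol, are about the same.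

I also look at the barriers at the level of the geometries. The barrier in electronic energy above the separated molecules at B3LYP-D3(BJ)/def2-SVP in the gas phase for the ethyl member, 21.7 kcal/mol, is higher than that for the 3-furyl member, 19.6 kcal/mol.

Does the barrier go along with the share that C3-C6 has made?

In this pair the lower barrier in electronic energy above the separated molecules at ωB97M-V/def2-TZVP//B3LYP-D3(BJ)/def2-SVP in the gas phase goes with the smaller share of its change in bond order that C3-C6 has made at the transition state.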